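`[CH:5]#[N+:1][O-:8].CC(C)(C)C(=O)[CH:4]=[CH2:9]`

What has to be made and what has to be given up? Two bonds are new, C5-C4 forms and O8-C9 forms. In `[CH:5]#[N+:1][O-:8]` the carbon C5 is triply bonded to N1, which bears the positive formal charge, and O8 bears the negative one. In `CC(C)(C)C(=O)[CH:4]=[CH2:9]` the atoms C4 and C9 share a double bond, and C4 carries the ketone group with its tert-butyl end. In `CC(C)(C)C(=O)[C@@H:4]1[CH:5]=[N:1][O:8][CH2:9]1` the bond C5-N1 drops to a double bond and C4-C9 drops to a single bond. At the saddle point the reacting atoms form a ring of five atoms, and the ketone's carbonyl group is s-cis to the reacting double bond beside it.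

The saddle point and the minima on both sides were optimised at B3LYP-D3(BJ)/def2-SVP; every other level named below is a single point on those structures. How high is the barrier at the level of the optimisation? What do the other levels make of it? How many kcal/mol lie between each of them and the optimisation's own level?

An energy needs its convention stated: what follows is electronic energy at B3LYP-D3(BJ)/def2-SVP in the gas phase wherever nothing else is named, with each barrier counted from the separated molecules. At the saddle point the optimisation itself yields a barrier in electronic energy above the separated molecules at B3LYP-D3(BJ)/def2-SVP in the gas phase that comes to 8.8 kcal/mol. Next to be asked is the same hybrid without its added term and with another basis set, and the single point delivers a barrier in electronic energy above the separated molecules at B3LYP/6-31G(d)//B3LYP-D3(BJ)/def2-SVP in the gas phase that comes to 12.9 kcal/mol. What comes of the second functional name? The calculation finds a barrier in electronic energy above the separated molecules at M06-2X/6-31G(d)//B3LYP-D3(BJ)/def2-SVP in the gas phase that comes to 11.6 kcal/mol. The third name appears with two basis sets. One of them has a barrier in electronic energy above the separated molecules at ωB97X-D/6-311+G(d,p)//B3LYP-D3(BJ)/def2-SVP in the gas phase that comes to 13.2 kcal/mol. With the other, the result is a barrier in electronic energy above the separated molecules at ωB97X-D/def2-TZVP//B3LYP-D3(BJ)/def2-SVP in the gas phase that comes to 14.5 kcal/mol.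

Now the distances from the optimisation's own level, in the same order. Going from B3LYP-D3(BJ)/def2-SVP to B3LYP/6-31G(d)//B3LYP-D3(BJ)/def2-SVP, in electronic energy in the gas phase, raises the barrier, counted from the separated molecules, by 4.1 kcal/mol. Going from B3LYP-D3(BJ)/def2-SVP to M06-2X/6-31G(d)//B3LYP-D3(BJ)/def2-SVP, in electronic energy in the gas phase, raises the barrier, counted from the separated molecules, by 2.8 kcal/mol. Going from B3LYP-D3(BJ)/def2-SVP to ωB97X-D/6-311+G(d,p)//B3LYP-D3(BJ)/def2-SVP, in electronic energy in the gas phase, raises the barrier, counted from the separated molecules, by 4.4 kcal/mol. Going from B3LYP-D3(BJ)/def2-SVP to ωB97X-D/def2-TZVP//B3LYP-D3(BJ)/def2-SVP, in electronic energy in the gas phase, raises the barrier, counted from the separated molecules, by 5.7 kcal/mol.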